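`C[C:8](=O)[CH:5](C)C.[NH3:2]`

Start with the ring of four reacting atoms at the saddle point, C5, C8, N2 and H2, and with the reaction that puts them there: `C[C:8](=O)[CH:5](C)C.[NH3:2]>>C[C:8](=O)[NH2:2].C[CH2:5]C`. The steps of one class all share one pattern of changing bonds between the same elements; in this step a carbon-hydrogen bond forms, a carbon-nitrogen bond forms, a carbon-carbon bond breaks and a hydrogen-nitrogen bond breaks; the members are steps that start from two molecules, taken from a public data set and computed anew. Membership goes by the changing bonds and by which of them share an atom, not by what else the molecules bear; the largest member has 10 non-hydrogen atoms.

So what have you got on the left? One partner is a ketone. Its carbonyl carbon is C8, which bears a methyl group, the carbonyl oxygen and C5. C5 is a branched carbon: it bears two methyl groups and one hydrogen, and it is bonded to C8. The other partner is ammonia, the smallest amine-type molecule you can draw, and its nitrogen, N2, bears three hydrogens, of which H2 is the one that takes part. Neither molecule carries a formal charge as drawn.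

Which bonds change? Two break and two form. C5-C8 breaks, and the ketone's carbon skeleton comes apart into a two-carbon part around C8 and a three-carbon part around C5. H2-N2 breaks as well. C8-N2 forms, and C5-H2 forms.

And what is new on the right? C8 now bears an amino group, which makes that product acetamide, and C5 now bears the former H2 in place of C8, which makes the other product propane.

Both barriers count from the separated molecules, at B3LYP-D3(BJ)/def2-SVP in the gas phase, with geometries and harmonic frequencies of that level; in this class two molecules meet at the saddle point. To the electronic barrier is added the change in zero-point energy, the energy that a molecule's vibrations keep even at absolute zero. This step's barrier: 62.0 kcal/mol in electronic energy, 60.9 kcal/mol with zero-point energy; the correction is -1.1 kcal/mol. In the 88 steps counted for this class the median correction is -1.9 kcal/mol, four in five from -2.9 kcal/mol to -0.5 kcal/mol; this step's correction lies inside that range. Taking 1.9 kcal/mol off the electronic barrier of each of these steps gave the one with zero-point energy to within 1.4 kcal/mol in at least four cases in five: the margin to keep. 62.0 kcal/mol less 1.9 kcal/mol leaves 60.1 kcal/mol; computed: 60.9 kcal/mol; the gap, 0.8 kcal/mol, lies inside the margin. This step's electronic barrier is better taken from ωB97M-V/def2-TZVP, which on the same geometries gives 70.7 kcal/mol.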